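`[H]/N=[C:3]1\[O:7][C@H:9](C)[C@@H:1]1N`

C9-C1, O7-C3, C3-C1 and C9-O7 are the bonds at stake in `[H]/N=[C:3]1\[O:7][C@H:9](C)[C@@H:1]1N>>C[CH:9]=[O:7].N=[C:3]=[CH:1]N`. A carbon-carbon bond breaks, a carbon-oxygen bond breaks, a carbon-carbon single bond becomes a double bond and a carbon-oxygen single bond becomes a double bond: this pattern the step shares with the other members of its class, steps that start from one molecule, all from two public data sets, all recomputed alike. The class takes in which changing bonds share an atom and leaves out all else in a structure; in size the members go up to 9 non-hydrogen atoms.

The reactant is a single molecule built on a four-membered ring of three carbons and one oxygen, in which O7 links C3 to C9 and C1 closes the ring between C9 and C3. C3 carries an exocyclic imine, a double bond to a nitrogen that bears one hydrogen. C9 bears a methyl group and a hydrogen, C1 an amino group and a hydrogen, and both are drawn as stereocentres. In this step C9-C1 breaks and O7-C3 breaks; these two bonds lie opposite each other in the ring. C3-C1 rises to a double bond, and C9-O7 rises to a double bond. At the saddle point the reacting atoms form a ring of four atoms. The one molecule gives two: acetaldehyde, with a new carbonyl group at C9, and a ketenimine, in which C3 stands between two double bonds, one to C1 and one to nitrogen, and C1 bears the amino group. Neither product has a stereocentre.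

The geometries come from B3LYP-D3(BJ)/def2-SVP; the barriers, electronic energies in the gas phase, count from the minimum at the reactant end of the path. This step's barrier is 58.8 kcal/mol at M06-2X/def2-TZVP and 60.6 kcal/mol at ωB97M-V/def2-TZVP: it moves by +1.8 kcal/mol. Of its class 99 steps are computed alike: for them that move has a median of -0.9 kcal/mol, and eight of ten lie between -1.5 kcal/mol and +0.7 kcal/mol: this step lies over the upper end of that span. Here the allowance outweighs the class's median move, -0.9 kcal/mol; for a next step of this class computed alike, add the class's median to its barrier at M06-2X/def2-TZVP and allow 1.6 kcal/mol either way for the barrier at ωB97M-V/def2-TZVP: the sum lay that near in eight of ten or more of the steps counted. If nothing is added, this step's barrier at M06-2X/def2-TZVP is 1.8 kcal/mol off the one at ωB97M-V/def2-TZVP; once the median is added the distance is 2.7 kcal/mol (the sum: 57.9 kcal/mol): outside the allowance; for this one step adding the median widens the miss. This step is one of the 99 steps counted.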